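The left side of the step, `C[N+:6](C)([O-:3])[CH2:5][C:8]#[C:2]c1ccc(F)cc1`, has two methyl groups, the oxygen O3 and the methylene carbon C5 all on N6. N6 carries a formal positive charge and O3 a formal negative one. C5 is joined to the alkyne carbon C8, and the other alkyne carbon, C2, bears the fluorophenyl ring.

The right side, `C[N:6](C)[O:3][C:2](c1ccc(F)cc1)=[C:8]=[CH2:5]`, has O3 on C2 and has N6 apart from C5, with both formal charges gone. So C2-O3 forms and C5-N6 breaks. C2-C8 is drawn triple on the left and double on the right, and C8-C5 is drawn single on the left and double on the right. The step drawn here, read from left to right, is a [2,3] shift of propargylamine N-oxides to O-allenyl hydroxylamines.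

How high is the saddle point between these two structures, and how does the figure depend on what is counted and from where? Energies are given in electronic energy at ωB97M-V/def2-TZVP//B3LYP-D3(BJ)/def2-SVP in the gas phase and a barrier is counted from the reactant at its lowest located minimum, unless something else is named. The calculation finds a barrier that comes to 22.6 kcal/mol above the reactant at its lowest located minimum, in electronic energy at ωB97M-V/def2-TZVP//B3LYP-D3(BJ)/def2-SVP in the gas phase.

What becomes of that figure once the vibrations of the molecule enter? With the zero-point term, the step has a barrier that comes to 20.9 kcal/mol above the reactant at its lowest located minimum, in electronic energy with zero-point energy at ωB97M-V/def2-TZVP//B3LYP-D3(BJ)/def2-SVP in the gas phase.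

And the enthalpy? The enthalpy of activation is the enthalpy of the saddle point minus that of the reactant, with zero-point and thermal energy included in each. For this step the value is a barrier that comes to 20.8 kcal/mol above the reactant at its lowest located minimum, in enthalpy at ωB97M-V/def2-TZVP//B3LYP-D3(BJ)/def2-SVP in the gas phase.

Where does free energy place the step? The harmonic treatment yields a barrier that comes to 21.8 kcal/mol above the reactant at its lowest located minimum, in free energy (harmonic, 1 atm) at ωB97M-V/def2-TZVP//B3LYP-D3(BJ)/def2-SVP in the gas phase. With the low modes handled by the other treatment, the step has a barrier that comes to 21.3 kcal/mol above the reactant at its lowest located minimum, in free energy (low modes after Grimme, 1 atm) at ωB97M-V/def2-TZVP//B3LYP-D3(BJ)/def2-SVP in the gas phase.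

What does the standard state do to these two values? For the harmonic treatment, the change of state gives a barrier that comes to 21.8 kcal/mol above the reactant at its lowest located minimum, in free energy (harmonic, 1 M) at ωB97M-V/def2-TZVP//B3LYP-D3(BJ)/def2-SVP in the gas phase. For the low modes after Grimme, it gives a barrier that comes to 21.3 kcal/mol above the reactant at its lowest located minimum, in free energy (low modes after Grimme, 1 M) at ωB97M-V/def2-TZVP//B3LYP-D3(BJ)/def2-SVP in the gas phase.

From which structure does the count begin? One molecule stands on the left of the arrow, with no partner beside it. A second starting point enters with the path itself, which carries a barrier that comes to 20.2 kcal/mol above the minimum at the reactant end of the path, in electronic energy at ωB97M-V/def2-TZVP//B3LYP-D3(BJ)/def2-SVP in the gas phase.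

Where does the step lead? The path shows a reaction energy of -22.1 kcal/mol between the minima at the two ends of the path, in electronic energy at B3LYP-D3(BJ)/def2-SVP in the gas phase. The step has a reaction energy of -15.5 kcal/mol between the minima at the two ends of the path, in electronic energy at ωB97M-V/def2-TZVP//B3LYP-D3(BJ)/def2-SVP in the gas phase.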